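The bonds that have to be made and broken can be read from the atom labels in `CC(=O)[C:8]1=[CH:9][C@@H:2]2[C:7](=O)[O:6][C@H:11]1[C:3](Cl)=[CH:5]2>>O=[C:7]=[O:6].CC(=O)[c:8]1[cH:11][c:3](Cl)[cH:5][cH:2][cH:9]1`. The step drawn here, read from left to right, is a retro-Diels-Alder loss of carbon dioxide from the bicyclic adduct of a 2-pyrone and an alkyne. Two bonds break, C2-C7 and C11-O6, and no pair of atoms that stood apart in the reactant ends up bonded. The left side holds one molecule: a carbon ring of C2, C5, C3, C11, C8 and C9, with C5-C3 and C9-C8 drawn as double bonds, spanned from C2 to C11 by an ester bridge of C7 and O6. C7 is the carbonyl carbon of that ester, and O6 is its ring oxygen. The right side holds two molecules. One is carbon dioxide, made of C7, O6 and the carbonyl oxygen, and in it O6-C7 rises to a double bond. The other is a benzene ring built from the same ring carbons, now free of the bridge. Of the two carbons that lose the bridge, C2 and C11, each carries one hydrogen. The chlorine stands on C3 and the acetyl group on C8, and in the benzene ring these two groups stand meta to each other, with C11 between them.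

Energies, geometries and harmonic frequencies alike come from B3LYP-D3(BJ)/def2-SVP, gas phase; for both reaction energies the reactant side's energy is taken off the product side's: a difference between the separate, relaxed molecules of the two sides; throughout this class one molecule becomes two; 298.15 K, every species an ideal gas at 1 atm. A correction of -13.2 kcal/mol leads from this step's reaction energy of -47.8 kcal/mol in electronic energy to -61.0 kcal/mol in free energy. The entropy term alone comes to -12.0 kcal/mol: two molecules move and turn freely where one did, and what was vibration is now free motion; the remaining -1.2 kcal/mol of the correction comes from zero-point energy and thermal enthalpy. Over 8,144 computed steps of every class in which one molecule becomes two (up to 24 non-hydrogen atoms), the middle one of the corrections is -15.1 kcal/mol; four in five stay between -17.1 kcal/mol and -13.3 kcal/mol; a step of an unknown class can go by this: take 15.1 kcal/mol off its electronic reaction energy, give or take 2.0 kcal/mol. The margin is too narrow for some kinds of splitting, though, which take off about 18 kcal/mol. For the 367 steps counted in this class alone the correction has a median of -13.5 kcal/mol and spans -14.4 kcal/mol to -12.9 kcal/mol in four cases of five; this step lies inside that range. On a further step of the class the estimate of the reaction energy in free energy is its electronic reaction energy less 13.5 kcal/mol, give or take 0.9 kcal/mol (how far that range reaches from its median); both margins are on the correction between the two kinds of energy, neither on the level's own error. On this step, by the count of molecules alone, -47.8 kcal/mol less 15.1 kcal/mol gives -62.9 kcal/mol, 1.9 kcal/mol from the computed -61.0 kcal/mol: inside the count's margin of 2.0 kcal/mol. With the class's median instead, -47.8 kcal/mol less 13.5 kcal/mol makes -61.3 kcal/mol, 0.3 kcal/mol away from the computed -61.0 kcal/mol, inside the class's margin of 0.9 kcal/mol; here the class's rule comes nearer.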